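One bond has to form and one has to break in `C[C:3](=[CH:9][CH-:5][N+:10](c1ccc(Cl)cc1)=[CH2:7])[CH3:2]>>C[C:3](/[CH:9]=[CH:5]\[N:10](c1ccc(Cl)cc1)[CH3:7])=[CH2:2]`: H2-C7 forms and H2-C2 breaks. H2 starts on C2, a methyl carbon attached to C3, and ends on C7, the methylene carbon attached to N10, which thereby becomes a methyl carbon. The chain between them rearranges as drawn: C2-C3 rises to a double bond, C3-C9 drops to a single bond, C9-C5 rises to a double bond and N10-C7 drops to a single bond. The reactant is drawn with a formal plus charge on N10 and a formal minus charge on C5, and the product is drawn neutral.

As drawn, from left to right, this step is a [1,6] shift of hydrogen from a methyl group, cis to the dipole on the far carbon of the vinyl group, to the methylene end of a vinyl azomethine ylide, giving an N-methyl-1-aminodiene.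

The saddle point and the minima on both sides were optimised at B3LYP-D3(BJ)/def2-SVP, and each further level is a single point on those structures. How high is the barrier, and how much energy lies between the two ends of the step? The level is B3LYP-D3(BJ)/def2-SVP in the gas phase, the energies are given in electronic energy and a barrier is counted from the reactant at its lowest located minimum, unless something else is named. For this hydrogen shift the calculation finds a barrier of 4.2 kcal/mol above the reactant at its lowest located minimum, in electronic energy at B3LYP-D3(BJ)/def2-SVP in the gas phase. The step comes with a reaction energy of -24.7 kcal/mol between the reactant and the product, each at its lowest located minimum, in electronic energy at B3LYP-D3(BJ)/def2-SVP in the gas phase.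

Now the single points, taken one functional after another and, within a functional, one basis set after another. What stands at the first of them? The same saddle point has a barrier of 5.6 kcal/mol above the reactant at its lowest located minimum, in electronic energy at B3LYP/6-31G(d)//B3LYP-D3(BJ)/def2-SVP in the gas phase. The minima on either side give a reaction energy of -24.7 kcal/mol between the reactant and the product, each at its lowest located minimum, in electronic energy at B3LYP/6-31G(d)//B3LYP-D3(BJ)/def2-SVP in the gas phase. From B3LYP-D3(BJ)/def2-SVP to B3LYP/6-31G(d)//B3LYP-D3(BJ)/def2-SVP the barrier, counted from the reactant at its lowest located minimum, rises by 1.4 kcal/mol; both barriers are in electronic energy in the gas phase.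

What does the next functional give, beginning with the first of its two basis sets? The hydrogen transfer here has a barrier of 2.4 kcal/mol above the reactant at its lowest located minimum, in electronic energy at PBE0-D3(BJ)/def2-SVP//B3LYP-D3(BJ)/def2-SVP in the gas phase. Its two ends give a reaction energy of -25.3 kcal/mol between the reactant and the product, each at its lowest located minimum, in electronic energy at PBE0-D3(BJ)/def2-SVP//B3LYP-D3(BJ)/def2-SVP in the gas phase. From B3LYP-D3(BJ)/def2-SVP to PBE0-D3(BJ)/def2-SVP//B3LYP-D3(BJ)/def2-SVP the barrier, counted from the reactant at its lowest located minimum, falls by 1.8 kcal/mol; both barriers are in electronic energy in the gas phase.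

And with the second basis set for that functional? The computed saddle point now has a barrier of 4.4 kcal/mol above the reactant at its lowest located minimum, in electronic energy at PBE0-D3(BJ)/def2-TZVP//B3LYP-D3(BJ)/def2-SVP in the gas phase. The step comes with a reaction energy of -24.7 kcal/mol between the reactant and the product, each at its lowest located minimum, in electronic energy at PBE0-D3(BJ)/def2-TZVP//B3LYP-D3(BJ)/def2-SVP in the gas phase. From B3LYP-D3(BJ)/def2-SVP to PBE0-D3(BJ)/def2-TZVP//B3LYP-D3(BJ)/def2-SVP the barrier, counted from the reactant at its lowest located minimum, moves by 0.2 kcal/mol: the two values count as about the same; both barriers are in electronic energy in the gas phase.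

Two levels remain, each with a functional of its own. What does the first of them give? The same structures yield a barrier of 3.3 kcal/mol above the reactant at its lowest located minimum, in electronic energy at ωB97X-D/def2-SVP//B3LYP-D3(BJ)/def2-SVP in the gas phase. Between the two ends stands a reaction energy of -29.3 kcal/mol between the reactant and the product, each at its lowest located minimum, in electronic energy at ωB97X-D/def2-SVP//B3LYP-D3(BJ)/def2-SVP in the gas phase. From B3LYP-D3(BJ)/def2-SVP to ωB97X-D/def2-SVP//B3LYP-D3(BJ)/def2-SVP the barrier, counted from the reactant at its lowest located minimum, moves by 0.9 kcal/mol: the two values count as about the same; both barriers are in electronic energy in the gas phase.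

What remains for the last level? The saddle point there has a barrier of 5.9 kcal/mol above the reactant at its lowest located minimum, in electronic energy at ωB97M-V/def2-TZVP//B3LYP-D3(BJ)/def2-SVP in the gas phase. The conversion of the ylide into the diene comes with a reaction energy of -30.2 kcal/mol between the reactant and the product, each at its lowest located minimum, in electronic energy at ωB97M-V/def2-TZVP//B3LYP-D3(BJ)/def2-SVP in the gas phase. From B3LYP-D3(BJ)/def2-SVP to ωB97M-V/def2-TZVP//B3LYP-D3(BJ)/def2-SVP the barrier, counted from the reactant at its lowest located minimum, rises by 1.7 kcal/mol; both barriers are in electronic energy in the gas phase.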